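Here is the step as drawn, so keep it in front of you: `c1(c[c:7]c(OC[CH:8]=[CH2:6])c(C)c1)[C@H]1[C@@H]2C[C@](CO1)(CC=C2C)CO>>[C@]12(CO)CC=C(C)[C@H]([C@H](c3cc(c4OC[CH:8][CH2:6][c:7]4c3)C)OC1)C2`. Begin with the groups around the reacting atoms. C7 is a carbon of the benzene ring and carries the unpaired electron. One ring neighbour of C7 bears the oxygen, and the other bears a hydrogen. Next to the oxygen-bearing carbon stands the methyl group, and the bicyclic group sits on the ring carbon opposite the oxygen. What hangs on the oxygen? A methylene, then C8, the inner carbon of the alkene, then C6, its terminal methylene.

Which bonds have to change? C6-C7 forms, and C6-C8 becomes single. As drawn, nothing breaks. In the product the unpaired electron stands on C8, and a new ring runs through C7, C6, C8, the methylene, the oxygen and the oxygen-bearing ring carbon. As drawn, the step is a closure of a six-membered ring by an aryl radical on an allyl group.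

So what do you ask of the transition state? How close are C6 and C7 there, and how far has C6-C8 stretched? The optimised saddle point shows C6-C7 at 2.31 Å in the transition state and C6-C8 measuring 1.34 Å at the transition state. Set the alkene length beside C6-C8 measuring 1.32 Å in the path's first minimum. The product, in turn, has C6-C7 at 1.51 Å at the path's product end and C6-C8 measuring 1.48 Å at the product end.

Now to the energies: the measure is gas-phase electronic energy, from the reactant-side minimum. OrbMol v2 (a neural network potential) produced structures and energies. How high is the climb? The calculation shows a barrier of 8.4 kcal/mol. And where does the step end? It comes out with a reaction energy of -38.2 kcal/mol from start to end of the path. One initial conformer lies behind the barrier. The potential aims to copy ωB97M-V in def2-TZVPD.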